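Bonds to make and break in `C/C(C(F)F)=[C:7]1/[CH2:6][C:3](=O)[O:4]1>>CC(C(F)F)=[C:7]=[CH2:6].O=[C:3]=[O:4]`: C6-C3 and O4-C7 break, and nothing joins atoms that were apart in the reactant. The step drawn here, read from left to right, is a loss of carbon dioxide from a 4-alkylidene beta-lactone to an allene. The reactant `C/C(=[C:7]1/[CH2:6][C:3](=O)[O:4]1)C(F)F` has a four-membered ring made of C7, C6, C3 and O4. C3 is the carbonyl carbon of the lactone: it carries the carbonyl oxygen, a single bond to the ring oxygen O4 and a single bond to C6. C6 is a methylene with two hydrogens, between C3 and C7. C7 bears O4, C6 and a double bond to a carbon outside the ring, and that outer carbon bears a methyl group and a difluoromethyl group. The ring comes apart into two molecules. In the allene `[CH2:6]=[C:7]=C(C)C(F)F`, C6-C7 rises to a double bond: C7 is now the central carbon, and C6 the methylene end. In `O=[C:3]=[O:4]`, C3-O4 rises to a double bond, and C3 now bears two doubly bonded oxygens. Both barriers are electronic energies in the gas phase, counted from the reactant at its lowest located minimum, on geometries from B3LYP-D3(BJ)/def2-SVP. This step's barrier reads 49.6 kcal/mol at B3LYP-D3(BJ)/def2-SVP and 53.7 kcal/mol at ωB97M-V/def2-TZVP, a move by +4.1 kcal/mol. In its class, 60 steps computed alike, the same change comes to +3.9 kcal/mol in the median and to between +3.3 kcal/mol and +4.5 kcal/mol in eight of ten: this step lies inside that span. What carries over to a next step computed alike is the barrier at B3LYP-D3(BJ)/def2-SVP plus the class's median, with an allowance of 0.6 kcal/mol, as an estimate of the barrier at ωB97M-V/def2-TZVP: in the class itself that held for eight of ten or more of the steps. Left as it stands, this step's 49.6 kcal/mol at B3LYP-D3(BJ)/def2-SVP lies 4.1 kcal/mol from its barrier at ωB97M-V/def2-TZVP; with the median added the sum reads 53.5 kcal/mol and misses by 0.2 kcal/mol: within the allowance. This step is one of the 60 steps counted.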